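Two molecules stand on the first side. One is `C=C=C`: three carbons in a row, held by two double bonds that share the middle carbon. With labels it reads `[C:6](=[CH2:3])=[CH2:4]`. C6 is the middle carbon and carries no hydrogen, and C3 and C4 are the two methylene ends. The other molecule is `CCC`, three carbons joined by single bonds. With labels it reads `C[CH2:9][CH3:1]`. C9 is its middle carbon and carries H9, and C1 is a methyl carbon that carries Ha.

One atom, one label, from the first structure to the last: that is our bookkeeping. Among like atoms of a molecule the calculations do not say which one carries a label on. From the first structure to the last, by the labels: C6-H9 and C9-C3 are there at the end and were not at the start; C9-H9 was there at the start and is not at the end; C4-Ha forms and breaks again on the way; C1-Ha breaks and forms again on the way.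

Which bonds change in each of the two steps, what molecules does each step give, how far has each bond come at its saddle point, and how high does each barrier stand?

What changes in the first step? In step 1 C4-Ha and C6-H9 form and C1-Ha and C9-H9 break. On the reactant side Ha and H9 sit on C1 and C9, two neighbouring carbons of the alkane. On the product side they sit on C4 and C6, two neighbouring carbons of the other molecule. At the saddle point the reacting atoms C1, Ha, C4, C6, H9 and C9 form a ring of six atoms.

What molecules does that give? It gives two, and they read identically when the labels are dropped: `C=CC` and `C=CC`. The labels tell them apart. One is `[CH3:4][CH:6]=[CH2:3]`. In it C4 is a methyl carbon that carries Ha, C6 carries the former H9, and the one double bond that is left stands between C6 and C3. C4-C6 drops to a single bond. The other is `C[CH:9]=[CH2:1]`. In it C9 carries one hydrogen and C1 two. C9-C1 rises to a double bond.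

How far has each bond come in the one picture at the saddle point? On what the words mean: the charges are IAO charges and the bond orders are of Wiberg's kind, in the IAO basis, at B3LYP-D3(BJ)/def2-SVP on the data set's geometries. For the two forming bonds the calculation finds C4-Ha with a bond order of 0.38 at the saddle point of step 1 and C6-H9 with a bond order of 0.50. The two breaking bonds come out as C1-Ha with a bond order of 0.57 and C9-H9 with a bond order of 0.43. The two carbon-carbon bonds of the ring appear as C9-C1 with a bond order of 1.30 and C4-C6 with a bond order of 1.36. The optimised structure has lengths of 1.49 Å for C4-Ha and 1.31 Å for C6-H9 and 1.29 Å for C1-Ha and 1.40 Å for C9-H9.

How high is the barrier of this hydrogen transfer?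

All energies here are electronic energies, without zero-point or thermal corrections, at B3LYP-D3/TZVP in the gas phase; a barrier counts from the side before its step, each molecule optimised on its own. A trained classifier tied each saddle point to its reaction in the RGD1 data set, which reports no path followed from any of them at a DFT level; the energies, at B3LYP-D3/TZVP, are the set's own; bond orders and charges are ours, at B3LYP-D3(BJ)/def2-SVP on its geometries.

The first step has a barrier of 47.4 kcal/mol for step 1. Between its two sides stands a reaction energy of -9.1 kcal/mol for step 1. The way back has a reverse barrier of 56.5 kcal/mol for step 1.

What changes in the second step? In step 2 C1-Ha and C9-C3 form and C4-Ha breaks. On the reactant side, in `[CH3:4][CH:6]=[CH2:3]`, Ha sits on the methyl carbon C4, C3 is the methylene end of the double bond, and C6 stands between them. In `C[CH:9]=[CH2:1]`, C9 and C1 are the two carbons of the double bond. On the product side Ha sits on C1. At the saddle point the reacting atoms C1, Ha, C4, C6, C3 and C9 form a ring of six atoms.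

What molecule does that give? It gives one, `C=CCC(C)C`, with labels `C[CH:9]([CH2:3][CH:6]=[CH2:4])[CH3:1]`. C9 is bonded to C3, and this bond joins the two three-carbon units into a branched skeleton of six carbons with no ring in it. C9 carries two methyl groups, one of them C1 with Ha on it. C3 is a methylene group between C9 and C6. The double bond stands at the end of the skeleton, between C6 and C4. C6-C4 rises to a double bond. C3-C6 drops to a single bond, and C9-C1 drops to a single bond.

How far has each bond come at this saddle point? The two forming bonds are computed as C1-Ha with a bond order of 0.45 at the saddle point of step 2 and C9-C3 with a bond order of 0.41. The breaking bond appears as C4-Ha with a bond order of 0.47. Around the carbon side of the ring come C6-C4 with a bond order of 1.36, C3-C6 with a bond order of 1.52 and C9-C1 with a bond order of 1.41. The geometry shows lengths of 1.41 Å for C1-Ha and 2.20 Å for C9-C3 and 1.38 Å for C4-Ha.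

How high is the barrier here? The second step has a barrier of 34.6 kcal/mol for step 2. Between its two sides stands a reaction energy of -21.1 kcal/mol for step 2. The way back has a reverse barrier of 55.7 kcal/mol for step 2.

What does the profile look like when the two steps are laid end to end?

No number here says that a molecule would take this road. Each step stands in the data set as an entry of its own, and we have laid them end to end: one entry's product side is the next entry's reactant side, and its energies in the two entries agree within 0.05 kcal/mol.

On where the last side stands: the end of this chain lies 30.2 kcal/mol below the starting molecules. On the two barriers side by side: the largest barrier, 47.4 kcal/mol, is step 1's, and no rise to a later saddle point is larger: judged by electronic energy, step 1 is the slowest step of this chain. On the top of the profile: no point of this chain lies higher than the saddle point of step 1, 47.4 kcal/mol above the starting molecules. For the second saddle point, the saddle point of step 2 lies 25.5 kcal/mol above the starting molecules: the products of step 1 lie 9.1 kcal/mol below the starting molecules, and step 2's barrier of 34.6 kcal/mol comes on top of that.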